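The question is how high the barrier of the step `COc1cccc([C:6](=O)[O:8]/[CH:9]=[N:7]/C)c1>>COc1cccc([C:6](=O)[N:7](C)[CH:9]=[O:8])c1` lies and what its transition state looks like. On seeing the structures, the forecaster thought that N7 should attack the carbonyl carbon C6 while O8 would be released from it.

As drawn, O8 links C6 to C9, C9 is double-bonded to N7, and N7 carries a methyl group. C6 carries the carbonyl oxygen and a benzene ring with a methoxy group in the meta position. In the product, N7 is bonded to C6, to the methyl group and to C9, and C9 is a formyl carbon bearing O8. N7-C6 forms and O8-C6 breaks, while C9-O8 rises to a double bond and C9-N7 drops to a single bond. As drawn, from left to right, this step is a Mumm rearrangement.

The forecaster reasoned that the compact cyclic arrangement of N7, C9, O8 and C6 would be costly. The forecaster argued further that the lone pair of N7 would be poorly placed to reach C6. The forecaster concluded that these two effects should push the barrier well above those of ordinary nucleophilic additions to carbonyl groups. The forecaster judged that the methoxy group should slightly disfavour the transition state, and that its meta position would keep this effect small. The forecaster assumed that the methyl group on N7 would help the nitrogen act as a nucleophile.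

For the transition state, both N7-C6 and O8-C6 were expected to be stretched relative to normal single bonds, with N7-C6 expected to be the longer of the two. The forecaster reasoned that the energy released in the step should pull the saddle point toward the reactant side of the carbon-oxygen cleavage. The forecaster assumed that the cyclic arrangement would stay compact. The two bond changes should then be roughly balanced, and the forecaster concluded that the transition state would be central.

Now to the calculation. Barriers are counted from the reactant at its lowest located minimum; unless something else is named they are given in electronic energy, in the gas phase, at ωB97M-V/def2-TZVP//B3LYP-D3(BJ)/def2-SVP. The climb from the reactant comes out as a barrier in electronic energy above the reactant at its lowest located minimum at ωB97M-V/def2-TZVP//B3LYP-D3(BJ)/def2-SVP in the gas phase that comes to 25.2 kcal/mol. The blind forecast of 33.0 kcal/mol for the barrier in electronic energy above the reactant at its lowest located minimum at ωB97M-V/def2-TZVP//B3LYP-D3(BJ)/def2-SVP in the gas phase lies 7.8 kcal/mol over the calculated value. Across the step as a whole, the computed balance is a reaction energy of -18.1 kcal/mol in electronic energy between the separate, relaxed molecules of the two sides at ωB97M-V/def2-TZVP//B3LYP-D3(BJ)/def2-SVP in the gas phase. The stationary point at the top of the climb has a single imaginary frequency of 390i cm-1.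

For the new bond, the optimised path has N7-C6 measuring 1.42 Å at the product end of the path and N7-C6 measuring 1.91 Å at the transition state. The forecast of 1.90 Å for N7-C6 is 0.01 Å shorter than the calculated value and counts as a hit. For the carbon-oxygen bond at C6, the path has O8-C6 measuring 1.41 Å at the reactant end of the path and O8-C6 measuring 1.82 Å at the transition state. The forecast of 1.80 Å for O8-C6 is 0.02 Å shorter than the calculated value and counts as a hit.

The electronic picture comes next. Bond orders are Wiberg bond orders in the IAO basis and charges are IAO charges, at B3LYP-D3(BJ)/def2-SVP. Around the reacting carbon, the calculation places 0.53 e on C6 at the reactant end of the path and 0.49 e on C6 at the transition state. The departing oxygen carries -0.34 e on O8 at the reactant end of the path and -0.44 e on O8 at the transition state. The attacking nitrogen carries -0.32 e on N7 at the reactant end of the path and -0.27 e on N7 at the transition state.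

The bonds at C6 show a bond order of 0.42 for N7-C6 and a bond order of 0.44 for O8-C6. The bonds at C9 show a bond order of 1.33 for C9-O8 and a bond order of 1.59 for C9-N7. In the motion across the barrier, N7-C6 makes up 43% of the stretching of the two forming and breaking bonds in the imaginary mode, and O8-C6 makes up 57% of the stretching of the two forming and breaking bonds in the imaginary mode.

How far have the bonds come? N7-C6 has made 39% of its change in bond order at the transition state, and O8-C6 has made 52% of its change in bond order. The two forming and breaking bonds have made 46% of their change in bond order on average, and the structure has a synchronicity of 0.86 at the transition state. The blind forecast that the transition state would be central holds: this is a central transition state.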